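The forecaster thought of a dipole meeting an alkene, two molecules that would close a ring in one go. To set the names, partner A is `COC(=O)[CH:4]=[N+:7]=[N-:3]`, which bears N3, C4 and N7, and partner B is `[CH2:1]=[CH:5]COC`, which bears C1 and C5. As drawn, the labelled reaction is `COC(=O)[CH:4]=[N+:7]=[N-:3].COC[CH:5]=[CH2:1]>>COC[C@H:5]1[N:3]=[N:7][C@H:4](C(=O)OC)[CH2:1]1`. Two new bonds are needed for the product `COC[C@@H:5]1[CH2:1][C@@H:4](C(=O)OC)[N:7]=[N:3]1`: C4-C1 forms and N3-C5 forms. The ring of the drawn product counts five atoms.

Which end of each molecule would meet which? The forecaster reasoned that the carbon next to the ester group would act as the nucleophilic end of the dipole and the outer nitrogen as the electrophilic end. It reasoned that the occupied orbital of the dipole and the empty orbital of the alkene should carry the main interaction.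

How long would the two new bonds be at the saddle point? The forecaster argued that the carbon-carbon contact should be the stronger orbital interaction and should therefore be the tighter of the two. The nitrogen-carbon contact was expected to stay noticeably longer, because the forecaster judged the substituted alkene carbon harder to reach and the nitrogen end less polarizable.

How high would the climb be, and where on the path would its top lie? The forecaster thought that additions of this kind to an unactivated alkene should be moderately slow, with a loss of entropy that should count even from the complex. The forecaster reasoned that making two sigma bonds should release much free energy, so the saddle point should come early and the forming bonds should still be long.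

Now the calculated geometry, beginning at the carbon-carbon contact. The optimised saddle point, whose reacting atoms form a ring of five, has C4-C1 at 2.20 Å at the transition state. The forecast of 2.20 Å for C4-C1 came out exactly right, which counts as a hit.

The other contact joins the outer nitrogen to the substituted alkene carbon. Here the same structure shows N3-C5 at 2.23 Å. On this length, the forecast of 2.50 Å for N3-C5 came out 0.27 Å too long.

How far have the bonds come by then? A convention is needed for that: by bond order is meant the Wiberg bond order in the IAO basis, by charge the IAO charge, at B3LYP-D3(BJ)/def2-SVP. By this count C4-C1 has made 37% of its change in bond order at the transition state, and N3-C5 has made 33% of its change in bond order. Across the pair, the two forming bonds have made 35% of their change in bond order on average. As to the place of the saddle point on the path, the blind forecast that the transition state would be early holds: the transition state is early.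

What does it cost each molecule to reach that shape? For all that comes next, energies are given in free energy (harmonic, 1 atm) at PBE0-D3(BJ)/def2-TZVP//B3LYP-D3(BJ)/def2-SVP in the gas phase, unless something else is named, and a barrier is counted from the complex of the two partners. In the split of the energy at the saddle point, the electronic distortion energy of partner B at B3LYP-D3(BJ)/def2-SVP in the gas phase, 8.3 kcal/mol, is smaller than that of partner A, 23.1 kcal/mol. Set against these costs is an electronic interaction energy of -18.0 kcal/mol between the two distorted partners at the transition state at B3LYP-D3(BJ)/def2-SVP in the gas phase.

Where does the path end? The calculation finds a reaction energy in free energy (harmonic, 1 atm) between the minima at the two ends of the path at PBE0-D3(BJ)/def2-TZVP//B3LYP-D3(BJ)/def2-SVP in the gas phase that comes to -24.1 kcal/mol.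

What remains is the height of the climb itself. The computed profile has a barrier of 22.3 kcal/mol in free energy (harmonic, 1 atm) above the complex of the two partners at PBE0-D3(BJ)/def2-TZVP//B3LYP-D3(BJ)/def2-SVP in the gas phase. The blind forecast of 24.5 kcal/mol for the barrier in free energy (harmonic, 1 atm) above the complex of the two partners at PBE0-D3(BJ)/def2-TZVP//B3LYP-D3(BJ)/def2-SVP in the gas phase came out 2.2 kcal/mol too high.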